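`[cH:10]1[cH:5][cH:7][n:3][n:2][cH:1]1.COB(OC)/[CH:8]=[CH:4]/C>>COB(OC)[C@H:8]1[C@H:1]2[CH:10]=[CH:5][C@H:7]([N:3]=[N:2]2)[C@@H:4]1C`

`[cH:10]1[cH:5][cH:7][n:3][n:2][cH:1]1.C/[CH:4]=[CH:8]/C=O>>C[C@H:4]1[C@@H:7]2[CH:5]=[CH:10][C@@H:1]([N:2]=[N:3]2)[C@@H:8]1C=O`

One class holds both reactions shown: taken from left to right as drawn, either one is a Diels-Alder reaction of an azine with an alkene or allene.

The two drawings differ in one group: where the dimethoxyboryl member carries a dimethoxyboryl group, the formyl member carries a formyl group. Each left-hand side holds two molecules: pyridazine, a six-membered ring with two adjacent nitrogen atoms, and an alkene with a methyl group on one end and the varied group on the other. Each right-hand side holds one molecule, a bridged bicycle. In both members, C4 is the alkene carbon bearing the methyl group and C8 the alkene carbon bearing the varied group. Two bonds form, C7-C4 and C1-C8. None is gone: C4-C8 drops to a single bond. In the ring, N3-N2 rises to a double bond and C10-C5 is a double bond on the right-hand side; C7-N3, N2-C1, C5-C7 and C10-C1 are single bonds there. C1 and C7 are the bridgeheads, linked by the three bridges N3-N2, C10-C5 and C4-C8. The varied group stands on C8, itself an atom whose bonds change: on the left-hand side it sits on an alkene carbon, on the right-hand side on a bridge carbon bonded to C1.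

Reaction energies are ranked with their signs, the more negative being the lower, and not ranked at 1.0 kcal/mol or less apart; the level B3LYP-D3(BJ)/def2-SVP and electronic energy are common to the four reaction energies; for both members the reaction energy is taken between the separate, relaxed molecules of the two sides, right-hand side less left-hand side; the same structures, those optimised in the gas phase, are used in both media.

In the gas phase the reaction energy of the dimethoxyboryl member is -5.1 kcal/mol and that of the formyl member -3.6 kcal/mol, so that the dimethoxyboryl member lies 1.5 kcal/mol lower.

The reaction energies in a conductor-like polarizable continuum model of toluene are -3.6 kcal/mol (the dimethoxyboryl member) and -1.4 kcal/mol (the formyl member); the difference comes to 2.2 kcal/mol, and the lower value belongs to the dimethoxyboryl member.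

The difference, the formyl member's reaction energy less the dimethoxyboryl member's, is what a formal exchange would cost or give: the formyl member's reaction forwards together with the dimethoxyboryl member's backwards.

The shifts from the gas phase to the conductor-like model of toluene are +1.5 kcal/mol (the dimethoxyboryl member) and +2.2 kcal/mol (the formyl member); that takes the difference from +1.5 kcal/mol to +2.2 kcal/mol: a change of 0.7 kcal/mol.

The count for this class covers 319 pairs built from 277 reactions: the median shift of a reaction energy is 0.9 kcal/mol in size, the median change of a difference 0.4 kcal/mol; eight in ten differences change by 0.7 kcal/mol or less; a lower member can be named in the gas phase in 233 pairs: in the conductor-like model of toluene the same member is lower in 217, the other in none, and the call is too close in 16; the pairs counted for the class include this pair.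

Given a further pair from this class, the difference in the gas phase serves as the estimate in the conductor-like model of toluene, to within 0.7 kcal/mol eight times out of ten; of the 233 ranked pairs the ranking survives in 217; a difference changes by 0.4 kcal/mol in the median, a reaction energy on its own shifts by 0.9 kcal/mol: at least twice as much; the accuracy of the continuum model is not what these counts test.

This pair's own difference changes by 0.7 kcal/mol between the two settings, within the rule's 0.7 kcal/mol; and the dimethoxyboryl member keeps the lower reaction energy from the gas phase to the conductor-like model of toluene.

How often such an estimate holds was counted on some computed cases of the class; for further cases it may hold less often.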